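Let us start with what sits on the board. Our reactant is `[CH2:3]=[CH:2]/[CH:6]=[CH:7]\[C@@H:5](C)C(=O)NC`. C5 carries four groups: the hydrogen H5, a methyl group, the amide group and the alkene carbon C7. From there a chain of four carbons runs out, C7, C6, C2 and C3, with double bonds at C7-C6 and C2-C3 and a methylene end at C3.

Now we draw the change. The H5-C5 bond breaks and the H5-C3 bond forms. Along the chain, C5-C7 rises to a double bond, C7-C6 drops to a single bond, C6-C2 rises to a double bond and C2-C3 drops to a single bond. This list is the same on both paths, so the fork must lie elsewhere, and we see it in the products. The ZZ-alkenes path ends in `[CH3:3]/[CH:2]=[CH:6]\[CH:7]=[C:5](\C)C(=O)NC` and the EZ-alkenes path ends in `[CH3:3]/[CH:2]=[CH:6]\[CH:7]=[C:5](/C)C(=O)NC`. These two differ at the new C5-C7 double bond. In the ZZ-alkenes product the amide group stands cis to C6 across it, and in the EZ-alkenes product the methyl group stands there.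

What would one guess from these structures alone? The forecaster reasoned that the group cis to C6 in the product would sit inward at the transition state. It mistakenly thought that this group would be pressed against the hydrogen on C6, though in such a cyclic transition state that hydrogen points away from the inward position. It argued that a compact methyl would be tolerated there far better than a broad amide. The forecaster expected that the EZ-alkenes path would have the lower barrier, and that the inward amide would bring a penalty to the ZZ-alkenes path.

Energies are given in electronic energy at ωB97M-V/def2-TZVP//B3LYP-D3(BJ)/def2-SVP in the gas phase, unless something else is named, and a barrier is counted from the reactant at its lowest located minimum. The blind forecast that the EZ-alkenes path would have the lower barrier does not hold: the barrier in electronic energy above the reactant at its lowest located minimum at ωB97M-V/def2-TZVP//B3LYP-D3(BJ)/def2-SVP in the gas phase on the ZZ-alkenes path, 37.4 kcal/mol, is lower than that on the EZ-alkenes path, 38.6 kcal/mol. As for the size of the separation, the blind forecast of 2.0 kcal/mol for the gap by which the EZ-alkenes path would lie below the other, both barriers taken in electronic energy above the reactant at its lowest located minimum at ωB97M-V/def2-TZVP//B3LYP-D3(BJ)/def2-SVP in the gas phase, came out 3.2 kcal/mol too large. Setting the two paths side by side, the ZZ-alkenes path is favoured over the EZ-alkenes path, of the paths computed, and the barrier in electronic energy above the reactant at its lowest located minimum at ωB97M-V/def2-TZVP//B3LYP-D3(BJ)/def2-SVP in the gas phase of the EZ-alkenes path lies 1.2 kcal/mol above that of the ZZ-alkenes path.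

We walk on to the saddle points themselves, each of them with the amide carbonyl group s-trans to the forming C5-C7 double bond. Bond orders are Wiberg bond orders in the IAO basis and charges are IAO charges, at B3LYP-D3(BJ)/def2-SVP. For the moving hydrogen on the one path, H5-C5 and H5-C3 are about equally far along at the ZZ-alkenes transition state. On the other path the picture reads alike: at the EZ-alkenes transition state, H5-C5 and H5-C3 are about equally far along. Between reactant and product, the transition state is central in both paths. Setting the two saddle points next to each other, the two paths are about the same in the share of its change in bond order that H5-C3 has made, the share of its change in bond order that H5-C5 has made, the charge on H5, the charge on C5 and the charge on C3, all at the transition state.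

What about the two products, which differ at C5-C7? The reaction energy in electronic energy between the separate, relaxed molecules of the two sides at ωB97M-V/def2-TZVP//B3LYP-D3(BJ)/def2-SVP in the gas phase on the ZZ-alkenes path, -1.9 kcal/mol, is higher than that on the EZ-alkenes path, -3.1 kcal/mol. We close by returning to the barriers, now at the level of the geometries: the barrier in electronic energy above the reactant at its lowest located minimum at B3LYP-D3(BJ)/def2-SVP in the gas phase on the EZ-alkenes path, 34.6 kcal/mol, is higher than that on the ZZ-alkenes path, 32.9 kcal/mol.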